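`CC(C)/[CH:3]=[S+:1]/[O-:5].C[C:4]#[C:8]Br>>CC(C)[C@@H:3]1[S:1][O:5][C:8](Br)=[C:4]1C`

`Brc1ccc(/[CH:3]=[S+:1]/[O-:5])cc1.C[C:4]#[C:8]Br>>C[C:4]1=[C:8](Br)[O:5][S:1][C@@H:3]1c1ccc(Br)cc1`

One class holds both reactions shown: taken from left to right as drawn, either one is a 1,3-dipolar cycloaddition of a sulfine (a thiocarbonyl oxide) to an alkyne.

Same in both: the left-hand side holds two separate molecules, a sulfine and the alkyne with a methyl group on C4 and a bromine on C8. The sulfine is the chain C3, S1, O5, with a formal positive charge on S1 and a formal negative charge on O5. The right-hand side is one neutral molecule, built on a five-membered ring that runs C3, S1, O5, C8, C4 and closes back to C3. In both members two bonds are new on the right: C3-C4 and O5-C8. C3-S1, drawn double on the left, drops to a single bond. C4-C8, drawn triple on the left, is drawn double on the right. The formal charges on S1 and O5 are gone.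

The one changed group sits on C3, directly on an atom whose bonds change. The isopropyl member has an isopropyl group there, and the 4-bromophenyl member has a 4-bromophenyl group, attached through the ring carbon para to its bromine. On the left, that group is on the sulfine carbon, next to S1. On the right, it is a substituent outside the five-membered ring, on the ring carbon between S1 and C4.

Structures are not part of the comparison: reactants and products are those optimised at B3LYP-D3(BJ)/def2-SVP for both levels; for both members the reaction energy is taken between the separate, relaxed molecules of the two sides, right-hand side less left-hand side; lower means more negative or less positive, and a lower member is named only where the two differ by more than 1.0 kcal/mol; what is compared throughout is the electronic reaction energy in the gas phase.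

At B3LYP-D3(BJ)/def2-SVP the reaction energy of the isopropyl member is -67.7 kcal/mol and that of the 4-bromophenyl member -63.7 kcal/mol; the difference comes to 4.0 kcal/mol, and the lower value belongs to the isopropyl member.

Taken at B3LYP-D3(BJ)/def2-TZVP, the reaction energy is -49.2 kcal/mol in the isopropyl member's case and -46.8 kcal/mol in the 4-bromophenyl member's; the difference comes to 2.4 kcal/mol, and the lower value belongs to the isopropyl member.

The difference, the 4-bromophenyl member's reaction energy less the isopropyl member's, is itself a reaction energy: that of a formal exchange, the 4-bromophenyl member's reaction run forwards and the isopropyl member's run backwards.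

The isopropyl member's reaction energy shifts by +18.5 kcal/mol between B3LYP-D3(BJ)/def2-SVP and B3LYP-D3(BJ)/def2-TZVP; the 4-bromophenyl member's shifts by +16.9 kcal/mol; with its sign, the difference is +4.0 kcal/mol before and +2.4 kcal/mol after the change, 1.6 kcal/mol apart.

Within the class (617 counted pairs from 500 reactions), the median sizes are 18.9 kcal/mol for the shift of a reaction energy and 0.6 kcal/mol for the change of a difference; in eight pairs out of ten the change stays at 1.3 kcal/mol or less; a lower member can be named at B3LYP-D3(BJ)/def2-SVP in 470 pairs: at B3LYP-D3(BJ)/def2-TZVP the same member is lower in 422, the other in none, and the call is too close in 48; the pairs counted for the class include this pair.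

In the case of one more pair from this class, take the difference as it stands at B3LYP-D3(BJ)/def2-SVP and use that value at B3LYP-D3(BJ)/def2-TZVP: eight pairs out of ten stay within 1.3 kcal/mol; the lower member stays the lower in 422 of 470 pairs that can be ranked; one reaction energy alone shifts by 18.9 kcal/mol in the median, at least double the 0.6 kcal/mol of a difference; the counts compare one setting with the other and give no verdict on either level.

In this pair the difference changes by 1.6 kcal/mol, outside the rule's 1.3 kcal/mol; and the isopropyl member keeps the lower reaction energy from B3LYP-D3(BJ)/def2-SVP to B3LYP-D3(BJ)/def2-TZVP.

How often such an estimate holds was counted on some computed cases of the class; for further cases it may hold less often.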